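Read as drawn, the ring partner `[H]/N=[C:9]1\NN[C:7]1(C)[OH:4]` is a four-membered ring made of two carbons and two nitrogens. C9 carries an exocyclic imine nitrogen and is bonded inside the ring to one nitrogen and to C7. C7 carries a methyl group and the hydroxyl group whose oxygen is O4 and whose hydrogen is H4. The other partner, `[CH2:1]=[O:6]`, consists of the methylene carbon C1 and the oxygen O6. The product `[H]/N=[C:9](/[CH2:1][OH:6])NN[C:7](C)=[O:4]` is an open chain. To reach it, C1-C9 forms and O6-H4 forms, while C7-C9 breaks and O4-H4 breaks. In the drawn structures C7-O4 rises to a double bond and C1-O6 drops to a single bond. The atoms O4, H4, O6, C1, C9 and C7 make up a ring of six atoms at the transition state.

From these structures alone a forecaster expected a barrier that would not be trivial. The forecaster reasoned that opening the small ring and the reactivity of the unsubstituted carbonyl partner should reduce the cost. It reasoned that several heavy-atom changes and a proton shift would have to be organised in a single pass, and that this should add to the cost. On the proton, the forecaster thought that H4 would shuttle between two oxygens lying close in the cyclic arrangement, so that the loss of its old bond and the making of its new one should go together. The forecaster pictured carbon-carbon bond formation as the opening event, with ring cleavage and proton transfer expected afterwards. From that sequence the forecaster inferred that the transition state should be central and that the path would run in two stages.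

Two conventions are needed to follow the path. On energies, barriers are counted from the complex of the two partners; unless something else is named they are given in electronic energy, in the gas phase, at B3LYP-D3(BJ)/def2-SVP. On bonding, by bond order is meant the Wiberg bond order in the IAO basis.

The place to look on the way up is the ring bond of C9 set against its contact with C1, and the position of H4 between the two oxygens: 24% into the stretch of the path in which the bonds change, the electronic energy at B3LYP-D3(BJ)/def2-SVP in the gas phase stands at 25.1 kcal/mol above the complex of the two partners; C1-C9 is 2.29 Å long (bond order 0.15), O6-H4 is 1.58 Å long (0.15), C7-C9 is 1.87 Å long (0.63), O4-H4 is 1.00 Å long (0.71). The forecast that carbon-carbon bond formation would come before ring cleavage does not hold: C7-C9 is already well stretched while C1-C9 has only begun to form. As to the top of the path, the transition state lies at 39% of the stretch of the path in which the bonds change. On the position of the transition state: the blind forecast that the transition state would be central does not hold: judged by how far the bond changes have come, the transition state is early.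

The height of the climb is the next question. The calculation gives a barrier of 29.7 kcal/mol in electronic energy above the complex of the two partners at B3LYP-D3(BJ)/def2-SVP in the gas phase. Single-point energies on the same geometries give a barrier of 36.8 kcal/mol in electronic energy above the complex of the two partners at ωB97M-V/def2-TZVP//B3LYP-D3(BJ)/def2-SVP in the gas phase. On the height: the blind forecast of 25.0 kcal/mol for the barrier in electronic energy above the complex of the two partners at B3LYP-D3(BJ)/def2-SVP in the gas phase was 4.7 kcal/mol too low.

Beyond the top, the same four contacts are worth reading again, now with attention to which oxygen holds H4 and to which carbon C9 is attached: 76% into the stretch of the path in which the bonds change, the electronic energy at B3LYP-D3(BJ)/def2-SVP in the gas phase stands at -13.3 kcal/mol above the complex of the two partners; C1-C9 is 1.73 Å long (bond order 0.86), O6-H4 is 0.98 Å long (0.74), C7-C9 is 2.38 Å long (0.03), O4-H4 is 1.60 Å long (0.13).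

Two questions about the course of the path remain. On the two bonds of the proton: the blind forecast that the two bonds would change together along the path holds: along the path O4-H4 and O6-H4 change together. On the shape of the path: the forecast that the path would run in two stages does not hold: along the path the bonds change in one stage.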